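`O=[c:3]1[o:7][c:9](-c2ccccc2)[n:6][n:1]1-c1ccc(Br)cc1`

Notes to self, on this ring. It has five atoms, in the order C3, O7, C9, N6, N1. C3 carries the carbonyl oxygen outside the ring, C9 carries a phenyl group and N1 carries a bromophenyl group. O7 bridges C3 and C9, and N6 sits between C9 and N1, double-bonded to C9 as drawn.

The step as drawn: `O=[c:3]1[o:7][c:9](-c2ccccc2)[n:6][n:1]1-c1ccc(Br)cc1>>O=[C:3]=[O:7].Brc1ccc([N-:1][N+:6]#[C:9]c2ccccc2)cc1`.

As drawn, from left to right, this step is a loss of carbon dioxide from a 1,3,4-oxadiazol-2(3H)-one to a nitrile imine.

Two ring bonds break, C9-O7 and N1-C3. C3 and O7 leave as carbon dioxide, where C3-O7 rises to a double bond. The chain from N1 through N6 to C9 stays joined, and N6-C9 rises to a triple bond, with a negative charge on N1 and a positive charge on N6.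

The forecaster reasoned that the lone pair on N1 would be shared into the carbonyl and would give N1-C3 some double-bond character. The forecaster judged C9-O7 to be a weaker single bond. It reasoned that the lone pair on N6 and the phenyl group on C9 would help that bond stretch. C9-O7 should therefore lengthen well ahead of N1-C3, and the forecaster pictured a path in two stages. The forecaster argued that breaking two ring bonds to give a high-energy dipole would make the step uphill, so the transition state should be late. The forecaster reasoned that this step would need strong heating, and it guessed a barrier from that.

Now the calculation. Energies are given in electronic energy at B3LYP-D3(BJ)/def2-SVP in the gas phase, unless something else is named, and a barrier is counted from the minimum at the reactant end of the path. The bond orders are of Wiberg's kind, in the IAO basis.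

The bonds to watch are C9-O7 and N1-C3: at 26% of the stretch of the path in which the bonds change the electronic energy at B3LYP-D3(BJ)/def2-SVP in the gas phase is 39.4 kcal/mol above the minimum at the reactant end of the path, with C9-O7 at 1.88 Å (bond order 0.61), N1-C3 at 1.51 Å (0.90).

Do the two ring bonds change together or one after the other? The blind forecast that C9-O7 would change before N1-C3 along the path holds: along the path C9-O7 changes before N1-C3. In numbers, C9-O7 is half changed at 30% of the stretch of the path in which the bonds change, and N1-C3 is half changed at 52% of that stretch. As for the shape of the path, the blind forecast that the path would run in two stages does not hold: the path runs in one stage.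

Where does the transition state lie? The transition state comes at 55% of the stretch of the path in which the bonds change. At the transition state, N1-C3 is less advanced than C9-O7. The blind forecast that the transition state would be late holds: judged by how far the bond changes have come, the transition state is late.

The transition state carries a 53.3 kcal/mol barrier in electronic energy above the minimum at the reactant end of the path at B3LYP-D3(BJ)/def2-SVP in the gas phase. Beside it stands a 60.0 kcal/mol barrier in electronic energy above the minimum at the reactant end of the path at ωB97M-V/def2-TZVP//B3LYP-D3(BJ)/def2-SVP in the gas phase. On the height, the blind forecast of 37.0 kcal/mol for the barrier in electronic energy above the minimum at the reactant end of the path at B3LYP-D3(BJ)/def2-SVP in the gas phase was 16.3 kcal/mol too low.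

Once more C9-O7 and N1-C3: at 98% of the stretch of the path in which the bonds change the electronic energy at B3LYP-D3(BJ)/def2-SVP in the gas phase is 44.5 kcal/mol above the minimum at the reactant end of the path, with C9-O7 at 2.70 Å (bond order 0.01), N1-C3 at 2.25 Å (0.13).

The point at 98% of that stretch is not the path's end: its energy stands 8.2 kcal/mol above the minimum at the product end of the path. The step carries a reaction energy of 36.3 kcal/mol in electronic energy between the minima at the two ends of the path at B3LYP-D3(BJ)/def2-SVP in the gas phase.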